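Start where nothing has changed yet, and ask only what the drawings allow. One partner is `C[CH:1]=[N+:8]=[N-:2]`: a carbon, C1, bearing a methyl group and a hydrogen, joined to N8, which carries the formal positive charge, and N8 in turn is joined to the terminal N2, which carries the formal negative charge. The other partner is `CC/[CH:9]=[CH:6]/C=O`: a carbon-carbon double bond C9-C6, with an ethyl group on C9 and an aldehyde group on C6. The product is `CC[C@H:9]1[C@@H:1](C)[N:8]=[N:2][C@@H:6]1C=O`, a ring of five atoms.

What has to happen to get from one drawing to the other? Two new bonds are needed. C1-C9 forms, and N2-C6 forms. C9-C6 drops to a single bond, and C1-N8 drops to a single bond as well. At the transition state the reacting atoms form a ring of five atoms, and the aldehyde's carbonyl group is s-cis to the reacting C9-C6 double bond.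

The drawings stop there, and a sceptic has to list what they leave open. Do the two new bonds change together or one after the other? Where on the path does the top of the energy lie? How high is it?

To speak of such things at all, conventions are needed. For the bonds, bond orders are Wiberg bond orders in the IAO basis and charges are IAO charges. For the heights, energies are given in electronic energy at B3LYP-D3(BJ)/def2-SVP in the gas phase, unless something else is named, and a barrier is counted from the complex of the two partners.

Now walk the path. What must be known at its reactant end is where the two pairs of atoms that will join stand, and what the energy is there. In the calculation, 1% into the stretch of the path in which the bonds change, the electronic energy at B3LYP-D3(BJ)/def2-SVP in the gas phase stands at 4.5 kcal/mol above the complex of the two partners; C1-C9 is 2.64 Å long (bond order 0.09), N2-C6 is 2.79 Å long (0.04).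

The next thing to look at is the same two contacts at the middle of the stretch, read one against the other in length and in bond order. There, 50% into that stretch the energy stands at 6.6 kcal/mol; C1-C9 is 1.90 Å long (bond order 0.69), N2-C6 is 2.36 Å long (0.36).

Which of the two new bonds goes through its change ahead of the other? On the sequence, along the path C1-C9 changes before N2-C6.

Where, then, is the saddle point among these positions? The computed path has a plain reply: the transition state lies at 34% of the stretch of the path in which the bonds change.

What remains is the height of that point, and whether a second treatment of the energy on the same geometry tells of another height. The path's own top corresponds to a barrier of 10.9 kcal/mol in electronic energy above the complex of the two partners at B3LYP-D3(BJ)/def2-SVP in the gas phase. Beside it stands a barrier of 12.8 kcal/mol in electronic energy above the complex of the two partners at ωB97M-V/def2-TZVP//B3LYP-D3(BJ)/def2-SVP in the gas phase.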